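The chain of `C[C:7](=O)[CH2:5][CH2:2][OH:8]` opens at a ketone carbon, C7, which carries a methyl group and the carbonyl oxygen. Next to it stands the methylene carbon C5, and next to that a second methylene carbon, C2. C2 bears the hydroxyl group, whose oxygen is O8. No ring is drawn in this open chain.

What does the step make of this chain? It is drawn as `C[C:7](=O)[CH2:5][CH2:2][OH:8]>>C[C:7](=O)[OH:8].[CH2:2]=[CH2:5]`. The steps classed with this one are steps that start from one molecule, taken from two public data sets and computed anew; they share one pattern of bonds with it: a carbon-oxygen bond forms, a carbon-carbon bond breaks, a carbon-oxygen bond breaks and a carbon-carbon single bond becomes a double bond. The class takes in which changing bonds share an atom and leaves out all else in a structure; in size the members go up to 10 non-hydrogen atoms.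

Which bonds change, and between which atoms? The hydroxyl oxygen O8 and the ketone carbon C7 stand apart in the chain, with C5 and C2 between them, and C7-O8 forms as a new bond. C7-C5 breaks, and the ketone carbon parts from its methylene neighbour. C2-O8 breaks as well, and C2 is left without its oxygen. C5-C2 rises to a double bond. At the saddle point C7, C5, C2 and O8 form a ring of four atoms.

What is new in the products? One product, `C[C:7](=O)[OH:8]`, is acetic acid, in which C7 bears O8 as the hydroxyl group of a carboxylic acid. The other, `[CH2:2]=[CH2:5]`, is ethene, with C5 and C2 as its methylene ends.

Both barriers are electronic energies in the gas phase, counted from the minimum at the reactant end of the path, on geometries from B3LYP-D3(BJ)/def2-SVP. The barrier of this step: 66.4 kcal/mol at M06-2X/def2-TZVP; 64.0 kcal/mol at ωB97M-V/def2-TZVP; the move, -2.4 kcal/mol. Among the 343 steps of its class computed alike the median move is -2.2 kcal/mol; between -3.1 kcal/mol and -0.5 kcal/mol lie eight of ten: this step lies inside that span. What carries over to a next step computed alike is the barrier at M06-2X/def2-TZVP plus the class's median, with an allowance of 1.7 kcal/mol, as an estimate of the barrier at ωB97M-V/def2-TZVP: of the steps counted, eight of ten or more bear that out. Taken as it is, this step's barrier at M06-2X/def2-TZVP misses the one at ωB97M-V/def2-TZVP by 2.4 kcal/mol; the sum with the median, 64.2 kcal/mol, is 0.2 kcal/mol off, within the allowance. The 343 steps counted include this step.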